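`C[C:9](=[CH2:1])[CH-:7][N+:5]#[C:8]C(F)(F)F`

A trifluoromethyl group sits on C8 and a methyl group on C9 in `C[C:9](=[CH2:1])[CH-:7][N+:5]#[C:8]C(F)(F)F>>C[C:9]1=[CH:7][N:5]=[C:8](C(F)(F)F)[CH2:1]1`. C8 is triply bonded to N5, which bears the formal positive charge; C7, between N5 and C9, bears the formal negative charge, and C1 is a methylene end doubly bonded to C9. As drawn, from left to right, this step is a 1,5-electrocyclisation of a C-vinyl nitrile ylide. The product is a five-membered ring holding one nitrogen. C8-C1 forms, C9-C1 drops to a single bond, N5-C8 drops to a double bond and C7-C9 rises to a double bond; no bond breaks as drawn. By bond order is meant the Wiberg bond order in the IAO basis, by charge the IAO charge, at B3LYP-D3(BJ)/def2-SVP. Two questions stand open: how far has C8-C1 come at the transition state, and how have the charges on its two atoms moved by then? The optimised structure has C8-C1 measuring 2.44 Å at the transition state, beside C8-C1 measuring 1.50 Å at the product end of the path. In bond order this is a C8-C1 bond order of 0.29 at the transition state, and C8-C1 stands at 24% of its change in bond order. The bonds along the chain stand at a C7-C9 bond order of 1.27, a C9-C1 bond order of 1.59 and a C7-N5 bond order of 1.45. The calculation places a charge of -0.10 e on C8 at the reactant end of the path, next to a charge of -0.04 e on C8 at the transition state. The other end of the new bond shows a charge of -0.30 e on C1 at the reactant end of the path, beside a charge of -0.30 e on C1 at the transition state. This is an early transition state, and along the path the bonds change in one stage. How high is the barrier, and where does the step end? The level is ωB97M-V/def2-TZVP//B3LYP-D3(BJ)/def2-SVP in the gas phase and the energies are given in electronic energy, unless something else is named; a barrier is counted from the reactant at its lowest located minimum. The calculation gives a 13.3 kcal/mol barrier at ωB97M-V/def2-TZVP//B3LYP-D3(BJ)/def2-SVP in the gas phase, in electronic energy, above the reactant at its lowest located minimum. The step ends with a reaction energy of -49.6 kcal/mol at ωB97M-V/def2-TZVP//B3LYP-D3(BJ)/def2-SVP in the gas phase, in electronic energy, between the reactant and the product, each at its lowest located minimum.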